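Which groups sit on the reacting atoms? Nothing can be claimed until the drawing has been read: `C[NH:2][CH2:1][NH:9]N.[H]/[N:5]=[N:4]\[H]>>C[NH:2][NH:4][NH2:5].N[N:9]=[CH2:1]`. In one of the two reactants C1 is a methylene carbon with a nitrogen on either side. N2 on one side carries a methyl group and one hydrogen. N9 on the other side carries an amino group and the hydrogen H9. The other reactant is a pair of nitrogens, N4 and N5, joined by a double bond, each with one hydrogen of its own.

What must change can also be read off the drawing. Two bonds form, N5-H9 and N4-N2. Two bonds break, H9-N9 and N2-C1. C1-N9 rises to a double bond, and N4-N5 drops to a single bond. H9 passes from N9 to N5, and N2 with its methyl group passes from C1 to N4. The atoms H9, N9, C1, N2, N4 and N5 make up the ring of six atoms at the transition state.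

What would the structures suggest to someone with no numbers? The forecaster reasoned that N2 should be a fair nucleophile and that N4 should be modestly electrophilic. It expected N4-N2 to begin forming while N2-C1 was still largely intact. It expected C1 to give up N2 only once N9 had started to shed H9. That sequence should give the path two stages, an associative stage followed by a fragmenting stage. The forecaster argued that the new bonds would return only part of the energy spent on the old ones. It thought that the transfer of an amino group would be geometrically demanding. It guessed a height for the barrier from those two points. It expected the transition state to be central.

Four questions now have to be put to the calculation: how high the path goes, where its top lies, in what sequence the bonds move, and in how many stages. Two conventions must be fixed before any number can mean anything. Barriers are counted from the complex of the two partners; unless something else is named they are given in electronic energy, in the gas phase, at B3LYP-D3(BJ)/def2-SVP. By bond order is meant the Wiberg bond order in the IAO basis.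

Begin with a point on the climb and look at all four bonds that form or break, the two new contacts and the two old bonds. 25% into the stretch of the path in which the bonds change, the electronic energy at B3LYP-D3(BJ)/def2-SVP in the gas phase stands at 25.4 kcal/mol above the complex of the two partners; N5-H9 is 1.75 Å long (bond order 0.11), N4-N2 is 1.99 Å long (0.28), H9-N9 is 1.03 Å long (0.80), N2-C1 is 1.53 Å long (0.91).

The same scale of progress must now locate the top of the climb. Where does it lie? The transition state comes at 46% of the stretch of the path in which the bonds change. On its position: the blind forecast that the transition state would be central holds: judged by how far the bond changes have come, the transition state is central.

How high is that top? The calculation gives a 51.3 kcal/mol barrier in electronic energy above the complex of the two partners at B3LYP-D3(BJ)/def2-SVP in the gas phase. Beside it stands a 58.3 kcal/mol barrier in electronic energy above the complex of the two partners at ωB97M-V/def2-TZVP//B3LYP-D3(BJ)/def2-SVP in the gas phase. The blind forecast of 38.0 kcal/mol for the barrier in electronic energy above the complex of the two partners at B3LYP-D3(BJ)/def2-SVP in the gas phase came out 13.3 kcal/mol too low.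

Now the sequence, which needs the most care. Do the bonds move one after the other, or as a set? A fair test needs a mark for each bond on one common scale. Take the pair at N2. N4-N2 reaches half of its change at 40% of the stretch of the path in which the bonds change, and N2-C1 reaches half of its change at 54% of that stretch. And at the top itself? At the transition state, N2-C1 is less advanced than N4-N2. Is that enough to put the two in order along the path? The blind forecast that N4-N2 would change before N2-C1 along the path has the numbers leaning in its favour: they put N4-N2 ahead, though not by enough on every measure for a firm call.

What of the hydrogen H9, which has to leave one nitrogen and land on another? Along the path H9-N9 and N5-H9 change together, and along the path N4-N2 and N5-H9 change together. How many stages does the whole path have, then? The blind forecast that the path would run in two stages does not hold: the path runs in one stage.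

One check remains, on the far side of the top. What is left of the old bonds close to the end of the stretch, and where do the new ones stand? 99% into the stretch of the path in which the bonds change, the electronic energy at B3LYP-D3(BJ)/def2-SVP in the gas phase stands at 17.7 kcal/mol above the complex of the two partners; N5-H9 is 1.02 Å long (bond order 0.86), N4-N2 is 1.42 Å long (0.99), H9-N9 is 1.97 Å long (0.06), N2-C1 is 2.45 Å long (0.08). The point at 99% of that stretch is not the path's end: its energy stands 14.0 kcal/mol above the minimum at the product end of the path. The step comes with a reaction energy of 3.7 kcal/mol in electronic energy between the minima at the two ends of the path at B3LYP-D3(BJ)/def2-SVP in the gas phase.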